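`N/[CH:8]=[CH:6]/[C:7](=O)[CH3:2]`

C2-C8 forms and C2-C7 breaks in this reaction: `N/[CH:8]=[CH:6]/[C:7](=O)[CH3:2]>>N[C@H:8]([CH:6]=[C:7]=O)[CH3:2]`. The bonds that change in this step: a carbon-carbon bond forms, a carbon-carbon bond breaks, a carbon-carbon single bond becomes a double bond and a carbon-carbon double bond becomes a single bond; the members of its class, steps that start from one molecule, drawn from two public data sets and recomputed here, share this pattern. Of a structure only the changing bonds, and which of them have an atom in common, decide on membership; 10 non-hydrogen atoms is the largest member's size.

The reactant is an open chain of four carbons, C2, C7, C6 and C8 in that order. C2 is a methyl carbon at one end of the chain. C7 is a ketone carbon, with its doubly bonded oxygen, between C2 and C6. C6 and C8 share a carbon-carbon double bond, and each of them carries one hydrogen. C8, at the other end of the chain, also carries an amino group, drawn trans to C7 across that double bond. C2-C8 is a new bond between the two ends of the chain. C7-C6 rises to a double bond and C6-C8 drops to a single bond. At the saddle point the reacting atoms form a ring of four atoms: C2, C7, C6 and C8. The product is a ketene: C7 now bears two double bonds, one to C6 and one to the oxygen. C8 is now a saturated carbon with four different groups on it: the amino group, its hydrogen, the methyl group C2 and C6. The drawing fixes it as one of two mirror forms.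

Both barriers count from the minimum at the reactant end of the path, at B3LYP-D3(BJ)/def2-SVP in the gas phase, with geometries and harmonic frequencies of that level; in this class one molecule passes through the saddle point. Zero-point energy is what a molecule's vibrations keep at absolute zero; a barrier takes in its change from starting point to saddle point. The electronic barrier of this step, 72.2 kcal/mol, becomes 70.1 kcal/mol with zero-point energy: the correction amounts to -2.1 kcal/mol. Four in five of 812 counted steps of the class show a correction from -3.5 kcal/mol to -1.4 kcal/mol, median -2.6 kcal/mol; this step's correction lies inside that range. A margin of 1.2 kcal/mol around the electronic barrier less 2.6 kcal/mol took in at least four in five of these steps: keep it for a further step. Here: 69.6 kcal/mol with the median correction, 70.1 kcal/mol by the calculation: 0.5 kcal/mol apart, inside the margin.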